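`O=[C:6]=[CH:5]Br.CC(C)(C)OC[CH:4]=[O:3]`

Notes for later. Bonds to keep straight: C5-C4 forms, C6-O3 forms, C5-C6 drops to a single bond, and C4-O3 drops to a single bond.

On the one side stands `O=[C:6]=[CH:5]Br`, with the bromine on C5 and the terminal oxygen on C6. On the other stands `CC(C)(C)OC[CH:4]=[O:3]`, where C4 is the aldehyde carbon, O3 is its oxygen, and a tert-butoxymethyl group hangs on C4. The product `CC(C)(C)OC[C@H:4]1[O:3][C:6](=O)[C@@H:5]1Br` has a four-membered ring. Its ring atoms are C4, C5, C6 and O3. C5 keeps its bromine, C4 keeps the side chain, and C6 keeps its terminal oxygen as a carbonyl oxygen.

Geometries first. The saddle point and the minima on both sides were optimised at B3LYP-D3(BJ)/def2-SVP, and each further level here is a single point on those geometries. Reminder to myself: a barrier always belongs to a level. How high is this barrier at each level? How far apart do the levels put it? And what does each level say about the reaction energy?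

The level is B3LYP-D3(BJ)/def2-SVP in the gas phase and the energies are given in electronic energy, unless something else is named; a barrier is counted from the separated molecules. The optimised saddle point comes with a barrier of 14.0 kcal/mol in electronic energy above the separated molecules at B3LYP-D3(BJ)/def2-SVP in the gas phase. The first single point carries a barrier of 18.4 kcal/mol in electronic energy above the separated molecules at B3LYP/def2-SVP//B3LYP-D3(BJ)/def2-SVP in the gas phase. The second single point carries a barrier of 16.7 kcal/mol in electronic energy above the separated molecules at B3LYP-D3(BJ)/def2-TZVP//B3LYP-D3(BJ)/def2-SVP in the gas phase.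

Now the two ends of the step, product against reactants. The optimised minima come with a -39.7 kcal/mol reaction energy in electronic energy between the separate, relaxed molecules of the two sides at B3LYP-D3(BJ)/def2-SVP in the gas phase. In the same order, the first single point carries a -34.4 kcal/mol reaction energy in electronic energy between the separate, relaxed molecules of the two sides at B3LYP/def2-SVP//B3LYP-D3(BJ)/def2-SVP in the gas phase. The second single point carries a -33.4 kcal/mol reaction energy in electronic energy between the separate, relaxed molecules of the two sides at B3LYP-D3(BJ)/def2-TZVP//B3LYP-D3(BJ)/def2-SVP in the gas phase.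

Last, the shifts of the barrier against the geometry's own level, taken in the same order. At B3LYP-D3(BJ)/def2-SVP, in electronic energy, the D3(BJ) dispersion term lowers the barrier, counted from the separated molecules, by 4.5 kcal/mol. On the basis-set side, set against B3LYP-D3(BJ)/def2-SVP, B3LYP-D3(BJ)/def2-TZVP//B3LYP-D3(BJ)/def2-SVP raises the barrier, counted from the separated molecules, by 2.8 kcal/mol, both in electronic energy in the gas phase.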